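In `C/[N:4]=[CH:5]/[CH:6]=[C:2](/c1cccnc1)[O:9][C:8](C)=O>>C[N:4](/[CH:5]=[CH:6]\[C:2](c1cccnc1)=[O:9])[C:8](C)=O`, the left side carries an acetyl group on O9, with C8 as its carbonyl carbon, and O9 sits on C2, which also bears a pyridine ring. C2 is double-bonded to C6, C6 is joined to C5, and C5 is double-bonded to N4, which bears a methyl group.

The step drawn here, read from left to right, is a 1,5-shift of an acyl group from oxygen to nitrogen.

As drawn, N4-C8 forms and O9-C8 breaks. Along the chain, N4-C5 drops to a single bond, C5-C6 rises to a double bond, C6-C2 drops to a single bond and C2-O9 rises to a double bond.

The forecaster pictured the imine nitrogen attacking C8 while O9 departs. It reasoned that conjugation would hold the chain in an ideal geometry. It also reasoned that charge on the leaving oxygen should spread along the chain, and that the pyridine ring would help to accept it. The forecaster argued that an amide and a conjugated ketone should lie clearly below an enol ester and an imine. It expected the amide group to give greater stabilisation than the ester group.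

Energies are given in electronic energy at ωB97M-V/def2-TZVP//B3LYP-D3(BJ)/def2-SVP in the gas phase, unless something else is named, and a barrier is counted from the reactant at its lowest located minimum. For this transfer, the calculation gives a barrier of 10.1 kcal/mol in electronic energy above the reactant at its lowest located minimum at ωB97M-V/def2-TZVP//B3LYP-D3(BJ)/def2-SVP in the gas phase. On the height of the climb: the blind forecast of 25.0 kcal/mol for the barrier in electronic energy above the reactant at its lowest located minimum at ωB97M-V/def2-TZVP//B3LYP-D3(BJ)/def2-SVP in the gas phase lies 14.9 kcal/mol over the calculated value.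

The path itself begins at a minimum of its own, a second zero for the same saddle point. Counted from there, the saddle point stands at a barrier of 8.8 kcal/mol in electronic energy above the minimum at the reactant end of the path at ωB97M-V/def2-TZVP//B3LYP-D3(BJ)/def2-SVP in the gas phase.

The geometries can stay while the level of the energy changes. The barrier in electronic energy above the reactant at its lowest located minimum in the gas phase, always with the saddle point and the minima on both sides as optimised at B3LYP-D3(BJ)/def2-SVP, comes to 7.2 kcal/mol at B3LYP-D3(BJ)/def2-SVP, 9.5 kcal/mol at B3LYP-D3(BJ)/def2-TZVP, 9.5 kcal/mol at ωB97X-D/6-311+G(d,p) and 10.1 kcal/mol at ωB97M-V/def2-TZVP. Set against the geometry's own level, in electronic energy in the gas phase, the change from B3LYP-D3(BJ)/def2-SVP to B3LYP-D3(BJ)/def2-TZVP//B3LYP-D3(BJ)/def2-SVP raises the barrier, counted from the reactant at its lowest located minimum, by 2.3 kcal/mol. Beside it, in electronic energy in the gas phase, the change from B3LYP-D3(BJ)/def2-SVP to ωB97X-D/6-311+G(d,p)//B3LYP-D3(BJ)/def2-SVP raises the barrier, counted from the reactant at its lowest located minimum, by 2.3 kcal/mol.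

The path ends with a -6.1 kcal/mol reaction energy in electronic energy between the minima at the two ends of the path at ωB97M-V/def2-TZVP//B3LYP-D3(BJ)/def2-SVP in the gas phase. Beside it stands a -6.7 kcal/mol reaction energy in electronic energy between the minima at the two ends of the path at B3LYP-D3(BJ)/def2-SVP in the gas phase. The step also shows a -9.9 kcal/mol reaction energy in electronic energy between the separate, relaxed molecules of the two sides at ωB97M-V/def2-TZVP//B3LYP-D3(BJ)/def2-SVP in the gas phase. The blind forecast of -18.0 kcal/mol for the reaction energy in electronic energy between the separate, relaxed molecules of the two sides at ωB97M-V/def2-TZVP//B3LYP-D3(BJ)/def2-SVP in the gas phase lies 8.1 kcal/mol under the calculated value.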